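The reacting atoms carry their groups in plain view in this step: `C/[N:7]=[C:6](\C)[CH-:9][N+:5]#[C:8]c1ccccc1F>>C[n:7]1[c:6](C)[cH:9][n:5][c:8]1-c1ccccc1F`. As drawn, from left to right, this step is a ring closure of a C-imidoyl nitrile ylide to an imidazole. On the left, C8 carries a phenyl ring with a fluorine on the ring carbon next to the point of attachment, and N7, at the other end of the open chain, carries a methyl group. C6 holds a second methyl group, and C9 holds one hydrogen. The left-hand molecule is neutral overall, with a formal plus charge on N5 and a formal minus charge on C9. The right-hand molecule is an imidazole with no formal charges, a five-membered ring that contains both nitrogens. The one new bond is C8-N7, which joins the two ends of the chain and closes the ring. No link between two atoms is gone; what changes elsewhere is the drawn multiplicity of the bonds. C8-N5, a triple bond on the left, drops to a double bond in the ring. C6-N7 drops to a single bond, and C9-C6 rises to a double bond. N7 and C8 are the two ends of the new bond, so the fluorinated ring and the methyl group on N7 end up on neighbouring ring atoms. Geometries, harmonic frequencies and energies are all computed at B3LYP-D3(BJ)/def2-SVP in the gas phase; for both reaction energies the reactant side's energy is taken off the product side's: a difference between the reactant and the product, each at its lowest located minimum; throughout this class one molecule becomes another. This step's reaction energy is -61.3 kcal/mol in electronic energy and -58.2 kcal/mol with zero-point energy: a correction of +3.1 kcal/mol. Every vibration keeps some energy even at absolute zero, its zero-point energy; no molecule is gained or lost here, so the correction reflects stiffer or softer vibrations, not more or fewer of them. For the 14,077 computed steps of whatever class in which one molecule becomes another, the largest with 26 non-hydrogen atoms, the corrections have their median at 0.0 kcal/mol; -0.9 kcal/mol to +1.8 kcal/mol holds four in five; for any such step of a class not counted here the electronic reaction energy stands as the estimate; margin 1.8 kcal/mol. +3.0 kcal/mol is the median correction of 43 counted steps of this one class; four in five of them lie from +2.7 kcal/mol to +3.3 kcal/mol; this step's own correction lies inside that range. On a further step of the class the estimate of the reaction energy with zero-point energy is its electronic reaction energy plus 3.0 kcal/mol, give or take 0.3 kcal/mol, that range's farthest reach from its median; neither margin says how accurate a reaction energy is at this level: each measures the spread of the correction. This step by the coarser rule: -61.3 kcal/mol unchanged, against -58.2 kcal/mol from the calculation, a gap of 3.1 kcal/mol, outside that rule's margin of 1.8 kcal/mol. Worked with the class's median, -61.3 kcal/mol plus 3.0 kcal/mol comes to -58.3 kcal/mol, 0.1 kcal/mol from the computed -58.2 kcal/mol, inside the class's margin of 0.3 kcal/mol; the nearer estimate is the class's.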